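`CC[C@@H:7](C)[CH2:5][N+:3](C)(C)[CH2-:6]`

Three bonds are made or broken on our board, H7-C6, H7-C7 and C5-N3, in this step: `CC[C@@H:7](C)[CH2:5][N+:3](C)(C)[CH2-:6]>>C[N:3](C)[CH3:6].CC[C:7](C)=[CH2:5]`. We read them off the drawing. H7-C6 forms, H7-C7 breaks and C5-N3 breaks. On the left, C6 carries the formal negative charge and N3 the formal positive charge. C5 joins N3 to C7, and C7 carries H7, a methyl group and an ethyl group. On the right, C7-C5 rises to a double bond. The products are `C[N:3](C)[CH3:6]`, with the former H7 on C6, and `[CH2:5]=[C:7](C)CC`, with its double bond between C7 and C5.

As drawn, from left to right, this step is an alpha',beta elimination of a free ammonium ylide over five centres, the ylide carbon taking the beta hydrogen, giving an alkene and a tertiary amine.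

We have one saddle point and the minima on both sides, optimised at B3LYP-D3(BJ)/def2-SVP. Every other level here is a single point on those structures. How high does the saddle point stand above the reactant? How far does that barrier differ from level to level? And what of the energy of the whole step? The setting, unless another is named: electronic energy, B3LYP-D3(BJ)/def2-SVP, the gas phase, with a barrier measured from the reactant at its lowest located minimum.

We take the shifts before the barriers. Let us begin with the level that keeps the functional's name and has another basis set: with B3LYP-D3(BJ)/def2-SVP as the reference, B3LYP-D3(BJ)/6-31G(d)//B3LYP-D3(BJ)/def2-SVP moves the barrier, counted from the reactant at its lowest located minimum, by no more than 0.7 kcal/mol, in electronic energy in the gas phase: the two values count as about the same. Now we keep the basis set and take another functional: with B3LYP-D3(BJ)/def2-SVP as the reference, PBE0-D3(BJ)/def2-SVP//B3LYP-D3(BJ)/def2-SVP gives a barrier, counted from the reactant at its lowest located minimum, that is 1.9 kcal/mol higher, in electronic energy in the gas phase. Two levels share a basis set of their own, and we take them one after the other. For the earlier name on our board, with B3LYP-D3(BJ)/def2-SVP as the reference, ωB97X-D/def2-TZVP//B3LYP-D3(BJ)/def2-SVP gives a barrier, counted from the reactant at its lowest located minimum, that is 6.7 kcal/mol higher, in electronic energy in the gas phase. For its neighbour, with B3LYP-D3(BJ)/def2-SVP as the reference, ωB97M-V/def2-TZVP//B3LYP-D3(BJ)/def2-SVP gives a barrier, counted from the reactant at its lowest located minimum, that is 9.0 kcal/mol higher, in electronic energy in the gas phase. That leaves one level, with its own functional and its own basis set: with B3LYP-D3(BJ)/def2-SVP as the reference, M06-2X/6-311+G(d,p)//B3LYP-D3(BJ)/def2-SVP gives a barrier, counted from the reactant at its lowest located minimum, that is 8.4 kcal/mol higher, in electronic energy in the gas phase.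

Now the barriers themselves, in the same order. Our reference gives a 5.6 kcal/mol barrier above the reactant at its lowest located minimum, in electronic energy at B3LYP-D3(BJ)/def2-SVP in the gas phase. The next entry on the board is a 6.3 kcal/mol barrier above the reactant at its lowest located minimum, in electronic energy at B3LYP-D3(BJ)/6-31G(d)//B3LYP-D3(BJ)/def2-SVP in the gas phase. Then we write down a 7.5 kcal/mol barrier above the reactant at its lowest located minimum, in electronic energy at PBE0-D3(BJ)/def2-SVP//B3LYP-D3(BJ)/def2-SVP in the gas phase. The pair that shares a basis set brings a 12.3 kcal/mol barrier above the reactant at its lowest located minimum, in electronic energy at ωB97X-D/def2-TZVP//B3LYP-D3(BJ)/def2-SVP in the gas phase, and beside it a 14.6 kcal/mol barrier above the reactant at its lowest located minimum, in electronic energy at ωB97M-V/def2-TZVP//B3LYP-D3(BJ)/def2-SVP in the gas phase. The remaining level gives a 14.0 kcal/mol barrier above the reactant at its lowest located minimum, in electronic energy at M06-2X/6-311+G(d,p)//B3LYP-D3(BJ)/def2-SVP in the gas phase.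

We turn to the two ends of the step, level by level, in that order once more. Our reference gives a -45.3 kcal/mol reaction energy between the separate, relaxed molecules of the two sides, in electronic energy at B3LYP-D3(BJ)/def2-SVP in the gas phase. Beneath it we write a -46.4 kcal/mol reaction energy between the separate, relaxed molecules of the two sides, in electronic energy at B3LYP-D3(BJ)/6-31G(d)//B3LYP-D3(BJ)/def2-SVP in the gas phase. Then comes a -42.6 kcal/mol reaction energy between the separate, relaxed molecules of the two sides, in electronic energy at PBE0-D3(BJ)/def2-SVP//B3LYP-D3(BJ)/def2-SVP in the gas phase. The pair brings a -42.8 kcal/mol reaction energy between the separate, relaxed molecules of the two sides, in electronic energy at ωB97X-D/def2-TZVP//B3LYP-D3(BJ)/def2-SVP in the gas phase, and beside it a -41.1 kcal/mol reaction energy between the separate, relaxed molecules of the two sides, in electronic energy at ωB97M-V/def2-TZVP//B3LYP-D3(BJ)/def2-SVP in the gas phase. The remaining level gives a -39.8 kcal/mol reaction energy between the separate, relaxed molecules of the two sides, in electronic energy at M06-2X/6-311+G(d,p)//B3LYP-D3(BJ)/def2-SVP in the gas phase.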